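`C1CC([NH2+:4][BH3-:6])C1.C[C:5](C(F)(F)F)=[O:8]>>C1CC([NH:4][BH2:6])C1.C[C@H:5](C(F)(F)F)[OH:8]`

`Fc1ccccc1[NH2+:4][BH3-:6].C[C:5](C(F)(F)F)=[O:8]>>Fc1ccccc1[NH:4][BH2:6].C[C@H:5](C(F)(F)F)[OH:8]`

The pair shown is made of two reactions of a single class: from left to right as drawn, a transfer of two hydrogens from an amine borane to a carbonyl group each time.

Both the cyclobutyl member and the 2-fluorophenyl member start from the same ketone, with a methyl and a trifluoromethyl group on the carbonyl carbon C5, and both end in the same alcohol, drawn as one enantiomer. The other partner on the left-hand side is an amine borane: N4 carries two hydrogens, one of them H4, and a single bond to B6, which carries three hydrogens, one of them H6. As drawn, N4 has a formal plus charge and B6 a formal minus charge. On the right-hand side that partner is a neutral aminoborane, with one hydrogen on N4 and two on B6. In both members, two bonds are new on the right-hand side: H6-C5 and H4-O8. Two are gone: H4-N4 and B6-H6. C5-O8 drops to a single bond, and C5 becomes the stereocentre of a secondary alcohol. The one group that is changed is the group on N4. In the cyclobutyl member it is a saturated four-membered carbon ring. In the 2-fluorophenyl member it is a benzene ring with fluorine on the ring carbon next to the one bonded to N4. On both sides of each reaction the group sits directly on N4, an atom whose bonds change, in the molecule apart from C5 and O8.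

The four numbers rest on the structures optimised in the gas phase; right-hand side less left-hand side, taken between the separate, relaxed molecules of the two sides: that is either member's reaction energy; the level B3LYP-D3(BJ)/def2-SVP and electronic energy are common to the four reaction energies; which member has the lower, that is the more negative, reaction energy is said only for differences above 1.0 kcal/mol.

In the gas phase the reaction energy of the cyclobutyl member is -26.4 kcal/mol and that of the 2-fluorophenyl member -32.1 kcal/mol, so that the 2-fluorophenyl member lies 5.7 kcal/mol lower.

The cyclobutyl member's reaction energy in a conductor-like polarizable continuum model of toluene amounts to -21.7 kcal/mol, the 2-fluorophenyl member's to -27.5 kcal/mol; the 2-fluorophenyl member's reaction energy is the lower of the two, by 5.8 kcal/mol.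

On paper, the 2-fluorophenyl member's reaction forwards and the cyclobutyl member's backwards add up to an exchange, whose energy is the 2-fluorophenyl member's reaction energy less the cyclobutyl member's.

As the medium changes, the cyclobutyl member's reaction energy shifts by +4.7 kcal/mol, the 2-fluorophenyl member's by +4.6 kcal/mol; the difference reads -5.7 kcal/mol in the gas phase and -5.8 kcal/mol in the conductor-like model of toluene and so changes by 0.1 kcal/mol.

Within the class (271 counted pairs from 249 reactions), the median sizes are 5.8 kcal/mol for the shift of a reaction energy and 0.4 kcal/mol for the change of a difference; in eight pairs out of ten the change stays at 0.7 kcal/mol or less; a lower member can be named in the gas phase in 198 pairs: in the conductor-like model of toluene the same member is lower in 190, the other in none, and the call is too close in 8; this pair was itself counted.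

In the case of one more pair from this class, take the difference as it stands in the gas phase and use that value in the conductor-like model of toluene: eight pairs out of ten stay within 0.7 kcal/mol; the ranking is kept in 190 of 198 ranked pairs; the 0.4 kcal/mol of a difference compares with 5.8 kcal/mol for a reaction energy on its own: at least double; the counts compare one setting with the other and give no verdict on the continuum model.

In this pair the difference changes by 0.1 kcal/mol, within the rule's 0.7 kcal/mol; the ranking is the same both times: the 2-fluorophenyl member lies lower in the gas phase and in the conductor-like model of toluene.

How often such an estimate holds was counted on some computed cases of the class; for further cases it may hold less often.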